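What can be trusted before any calculation? Only the drawing, so that comes first: `s1[c:3]([cH:9]cc1Cl)CN1C[C@@H](C)N(C(=O)COc2c(Nc3c(c(c3=O)=O)NC)cc(cc2)Cl)CC1.[CH3:5]>>c1(=O)c(c(Nc2c(OCC(=O)N3CCN(C[C:3]4[C@@H:9](C=C(Cl)S4)[CH3:5])C[C@H]3C)ccc(c2)Cl)c1=O)NC`. C9 carries one hydrogen and stands in a five-membered ring that also holds a sulfur atom. Its neighbour C3 is bonded to that sulfur and carries the methylene group linking the ring to a nitrogen of the six-membered ring. The chlorine stands on the other ring carbon bonded to sulfur. The attacking partner is a bare methyl radical, whose carbon is C5.

The change drawn is an addition of a small carbon radical to a ring carbon of a five-membered aromatic ring.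

What has to change? One bond forms, C9-C5, and none breaks as drawn. C3-C9 becomes single. In the product C9 bears both its hydrogen and the methyl group, and C3 carries the unpaired electron.

The drawing leaves the geometry open. How close does C5 stand to C9 in the transition structure, and what length does C3-C9 have there? The computed structure shows C9-C5 measuring 2.15 Å in the transition structure, beside a C3-C9 distance of 1.39 Å in the transition structure. Those lengths mean little alone, so what are the lengths on either side? For C3-C9 there are a C3-C9 distance of 1.36 Å at the reactant end of the path and a C3-C9 distance of 1.50 Å at the path's end. Beside them stands a C9-C5 distance of 1.54 Å at the product end of the path.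

Now the energy: how high is the climb, and where does the step finish? For the energies, barriers start from the separate molecules, in gas-phase free energy (low modes after Grimme, 1 atm and 298 K). A neural network potential named OrbMol v2 produced both energies and geometries. The computation finds a barrier that comes to 17.9 kcal/mol. For the whole step there is a reaction energy that comes to -6.1 kcal/mol between the isolated, relaxed molecules of the two sides. A single starting conformer lies behind the barrier. The potential was fitted to ωB97M-V with def2-TZVPD. A shift fitted to DFT on steps of this kind raised the energy of the separated reactants by four tenths of a kcal/mol.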